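For the reaction `CC[CH:1]=[C:7]=O.CC[C:9](C)=[C:8]=O>>CC[C@@H:1]1[C:7](=O)[C@:9](C)(CC)[C:8]1=O`, what barrier and what reaction energy does each level of theory give, and by how much does each barrier differ from the one at the level of the optimised geometries?

The bonds to be made are C1-C8 and C7-C9. C1-C7 drops to a single bond, and C9-C8 drops to a single bond. C7 and C8 each keep their oxygen, so both carbonyl groups stay in the product. C1 keeps its hydrogen and its ethyl group, and C9 keeps its methyl and ethyl groups. Read around the drawn product, C1 is joined to C7, C7 to C9, C9 to C8 and C8 back to C1, so the product holds a ring of four carbon atoms, with the two carbonyl carbons across from each other. As drawn, from left to right, this step is a [2+2] cycloaddition of two ketenes to a cyclobutane-1,3-dione.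

The saddle point and the minima on both sides were optimised at B3LYP-D3(BJ)/def2-SVP, and every other level here is a single point on those geometries. How high is the barrier at the level of the geometries, and what does the step release? The level is B3LYP-D3(BJ)/def2-SVP in the gas phase and the energies are given in electronic energy, unless something else is named; a barrier is counted from the separated molecules. For this step the calculation finds a barrier of 16.5 kcal/mol in electronic energy above the separated molecules at B3LYP-D3(BJ)/def2-SVP in the gas phase. Beside that barrier stands a reaction energy in electronic energy between the separate, relaxed molecules of the two sides at B3LYP-D3(BJ)/def2-SVP in the gas phase that comes to -32.8 kcal/mol.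

What do the single points make of the same structures? The first answer for the climb is a barrier of 23.6 kcal/mol in electronic energy above the separated molecules at B3LYP/6-31G(d)//B3LYP-D3(BJ)/def2-SVP in the gas phase. For the two sides of the step there is a reaction energy in electronic energy between the separate, relaxed molecules of the two sides at B3LYP/6-31G(d)//B3LYP-D3(BJ)/def2-SVP in the gas phase that comes to -25.8 kcal/mol. Set against B3LYP-D3(BJ)/def2-SVP, B3LYP/6-31G(d)//B3LYP-D3(BJ)/def2-SVP raises the barrier, counted from the separated molecules, by 7.1 kcal/mol, both in electronic energy in the gas phase.

Next come two levels, one basis set after the other. The first of the pair yields a barrier of 19.4 kcal/mol in electronic energy above the separated molecules at M06-2X/6-31G(d)//B3LYP-D3(BJ)/def2-SVP in the gas phase. Its energy balance is a reaction energy in electronic energy between the separate, relaxed molecules of the two sides at M06-2X/6-31G(d)//B3LYP-D3(BJ)/def2-SVP in the gas phase that comes to -36.0 kcal/mol. Set against B3LYP-D3(BJ)/def2-SVP, M06-2X/6-31G(d)//B3LYP-D3(BJ)/def2-SVP raises the barrier, counted from the separated molecules, by 2.9 kcal/mol, both in electronic energy in the gas phase. The second of the pair yields a barrier of 20.4 kcal/mol in electronic energy above the separated molecules at M06-2X/6-311+G(d,p)//B3LYP-D3(BJ)/def2-SVP in the gas phase. Its energy balance is a reaction energy in electronic energy between the separate, relaxed molecules of the two sides at M06-2X/6-311+G(d,p)//B3LYP-D3(BJ)/def2-SVP in the gas phase that comes to -31.6 kcal/mol. Set against B3LYP-D3(BJ)/def2-SVP, M06-2X/6-311+G(d,p)//B3LYP-D3(BJ)/def2-SVP raises the barrier, counted from the separated molecules, by 3.9 kcal/mol, both in electronic energy in the gas phase.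

Two levels remain. The former has a barrier of 15.4 kcal/mol in electronic energy above the separated molecules at PBE0-D3(BJ)/def2-TZVP//B3LYP-D3(BJ)/def2-SVP in the gas phase. Its figure for the whole step is a reaction energy in electronic energy between the separate, relaxed molecules of the two sides at PBE0-D3(BJ)/def2-TZVP//B3LYP-D3(BJ)/def2-SVP in the gas phase that comes to -33.9 kcal/mol. Set against B3LYP-D3(BJ)/def2-SVP, PBE0-D3(BJ)/def2-TZVP//B3LYP-D3(BJ)/def2-SVP lowers the barrier, counted from the separated molecules, by 1.1 kcal/mol, both in electronic energy in the gas phase. The latter has a barrier of 18.7 kcal/mol in electronic energy above the separated molecules at ωB97X-D/def2-SVP//B3LYP-D3(BJ)/def2-SVP in the gas phase. Its figure for the whole step is a reaction energy in electronic energy between the separate, relaxed molecules of the two sides at ωB97X-D/def2-SVP//B3LYP-D3(BJ)/def2-SVP in the gas phase that comes to -39.4 kcal/mol. Set against B3LYP-D3(BJ)/def2-SVP, ωB97X-D/def2-SVP//B3LYP-D3(BJ)/def2-SVP raises the barrier, counted from the separated molecules, by 2.2 kcal/mol, both in electronic energy in the gas phase.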